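How high is the barrier for the step `c1cocc1-c1cn2c(nc([c:3]2[Cl:4])C(N2CCN(c3ccccc3)C(C2)=O)=O)c(C(F)(F)F)c1.C[NH:7]C>>c1occc1-c1cn2[c:3]([NH+:7](C)C)c(C(=O)N3CCN(c4ccccc4)C(C3)=O)nc2c(C(F)(F)F)c1.[Cl-:4]`, and how long are C3-N7 and C3-Cl4 at the saddle?

Seeing the two sides, the forecaster thought that charge separation would make this step costly in the gas phase. The change drawn is an attack of a neutral amine at a chlorine-bearing heteroaryl carbon. C3 bears the chlorine and stands in the five-membered ring, between the bridgehead nitrogen and the carbon that carries the amide carbonyl. In the product N7 is bonded to C3 and keeps its hydrogen, and the positive charge sits on N7 beside a chloride ion.

The forecaster judged C3 to be a poor electrophilic position, since it reasoned that the bridgehead nitrogen beside it would donate electrons and that the ring would be electron-rich. The neighbouring amide carbonyl should take up some negative charge, but it was thought to be twisted and only a moderate acceptor. The trifluoromethyl group and the ring nitrogen should offer further modest withdrawal. The forecaster mistakenly held that a five-membered ring carbon should tolerate tetrahedral geometry poorly, when such a ring's angles are in fact already near tetrahedral; it also thought that chloride should be only a fair leaving group in the gas phase.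

The forecaster pictured a concerted or nearly concerted step. The amine's proton should lean towards the departing chloride in a weak contact, and the forecaster reasoned that this contact and the charge build-up would make the transition state late. It expected C3-N7 to be well formed at the saddle point and C3-Cl4 to be stretched well beyond its normal length. The forecaster reasoned that a bimolecular entropy penalty would come on top of the electronic barrier in the free energy.

The calculation comes next. OrbMol v2 (a neural network potential) provided both geometries and energies. The measure is gas-phase free energy (298 K and 1 atm, Grimme's treatment of low modes), from the isolated molecules. Attack of the dimethylamine on C3 comes with a barrier of 31.8 kcal/mol. The blind guess of 42.0 kcal/mol for the barrier lay 10.2 kcal/mol too high. The barrier rests on a single initial conformer.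

Bond orders (Wiberg) and charges are those of GFN2-xTB. Between the two molecules, the substrate has taken up electron density at the transition state, and the dimethylamine has given up electron density at the saddle point.

On the nitrogen side, the product has C3-N7 of length 1.44 Å at the path's end. The transition state has a bond order of 0.52 for C3-N7 at the transition state and C3-N7 measuring 1.78 Å in the transition state. The forecast of 1.70 Å for C3-N7 ended up 0.08 Å too short.

On the chlorine side, the substrate has C3-Cl4 of length 1.69 Å at the path's start. At the transition state stand a bond order of 0.88 for C3-Cl4 in the transition structure and C3-Cl4 measuring 1.82 Å in the transition structure. The forecast of 2.40 Å for C3-Cl4 ended up 0.58 Å too long. The potential stands in for ωB97M-V with def2-TZVPD. To agree with DFT on steps of this kind, the energy of the saddle point was lowered by three tenths of a kcal/mol. A hydrogen bond that is not drawn joins a hydrogen on nitrogen of the dimethylamine to a carbonyl oxygen of the substrate at the saddle point and at the end.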